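What is there to know at the reactant end, with every bond still as drawn? One partner is `CC[C:1]#[N+:8][O-:3]`, an ethyl group on C1, then N8, then O3, with a formal positive charge on N8 and a formal negative charge on O3. The other is `O=C1CC[CH:2]=[C:9]1Br`, a five-membered ring ketone whose ring double bond is C2-C9; C9 carries the bromine and stands next to the carbonyl carbon, while C2 carries a hydrogen. The product is `CC[C:1]1=[N:8][O:3][C@@:9]2(Br)C(=O)CC[C@@H:2]12`.

Reading one drawing against the other gives the list of changes. C1-C2 forms. O3-C9 forms. C1-N8 drops to a double bond, and C2-C9 drops to a single bond. The atoms C1, N8, O3, C9 and C2 close a new ring, fused to the ketone ring along C2-C9.

The drawings leave open what a sceptic wants to know. Where do the atoms stand near the start of the stretch in which the bonds change, and what has been paid in energy there? How high is the top, and where on the path does it lie? Do the two new bonds change side by side, or one after the other? And where does everything stand near the product end?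

Any number needs its conventions: what follows is electronic energy at B3LYP-D3(BJ)/def2-SVP in the gas phase wherever nothing else is named, with each barrier counted from the complex of the two partners. Likewise, the charges are IAO charges and the bond orders are of Wiberg's kind, in the IAO basis.

Now the start of the stretch, with an eye on the two gaps that have to close, carbon to carbon and oxygen to carbon. In the calculation, 4% into the stretch of the path in which the bonds change, the electronic energy at B3LYP-D3(BJ)/def2-SVP in the gas phase stands at 15.3 kcal/mol above the complex of the two partners; C1-C2 is 2.44 Å long (bond order 0.09), O3-C9 is 2.69 Å long (0.04).

The next thing to know is the height of the top. The optimised saddle point gives a barrier of 21.0 kcal/mol in electronic energy above the complex of the two partners at B3LYP-D3(BJ)/def2-SVP in the gas phase. How much does that figure depend on the method? A single-point energy on the same geometry yields a barrier of 24.4 kcal/mol in electronic energy above the complex of the two partners at ωB97M-V/def2-TZVP//B3LYP-D3(BJ)/def2-SVP in the gas phase.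

Where is this top along the path? Computed, the transition state comes at 29% of the stretch of the path in which the bonds change. How is that position to be judged? Judged by how far the bond changes have come, the transition state is early.

Then the matter of sequence, which the drawings leave silent. Followed from end to end, along the path O3-C9 lags behind C1-C2. Can that be pinned to places on the path? For the carbon-carbon bond, C1-C2 is half changed at 36% of the stretch of the path in which the bonds change. For the oxygen-carbon bond, O3-C9 is half changed at 66% of that stretch. Is there a resting place between the two events? According to the calculation, the path runs in one stage.

What remains is the product end, where the same two distances and the energy are the things to look at. There, 98% into the stretch of the path in which the bonds change, the electronic energy at B3LYP-D3(BJ)/def2-SVP in the gas phase stands at 19.3 kcal/mol below the complex of the two partners; C1-C2 is 1.53 Å long (bond order 0.97), O3-C9 is 1.57 Å long (0.86).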